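`CC(C)O[CH2:6][C:2](=O)[CH:5]=[N+:1]=[N-:7]`

The bond C6-C5 forms and the bonds C6-C2 and C5-N1 break in the reaction `CC(C)O[CH2:6][C:2](=O)[CH:5]=[N+:1]=[N-:7]>>CC(C)O[CH2:6][CH:5]=[C:2]=O.[N:1]#[N:7]`. As drawn, from left to right, this step is a Wolff rearrangement. On the left stands one molecule, the diazo ketone `CC(C)O[CH2:6][C:2](=O)[CH:5]=[N+:1]=[N-:7]`. Its carbonyl carbon C2 is bonded to the carbonyl oxygen, to the methylene carbon C6 and to C5. C5 carries one hydrogen and the diazo group, whose inner nitrogen N1 has a formal positive charge and whose terminal nitrogen N7 has a formal negative charge. C6 carries two hydrogens and the ether oxygen of the isopropoxy group. On the right stand two molecules. One is the ketene `CC(C)O[CH2:6][CH:5]=[C:2]=O`, in which C2 has double bonds to C5 and to oxygen and no other bond. The other is dinitrogen `[N:1]#[N:7]`, in which N1 and N7 are joined by a triple bond and neither atom has a formal charge. The C2-C5 bond, drawn single on the left, rises to a double bond. C6 passes from C2 to C5, where it takes the place of N1. Each reaction energy is taken between the separate, relaxed molecules of the two sides; all energies are electronic energies in the gas phase; both levels are run on one set of geometries, from B3LYP-D3(BJ)/def2-SVP. For this step the calculation gives a reaction energy of -22.0 kcal/mol at B3LYP-D3(BJ)/def2-SVP and of -33.7 kcal/mol at ωB97M-V/def2-TZVP; that is a shift of -11.7 kcal/mol. For this class (110 counted steps), the same change of level shifts the reaction energy by -11.2 kcal/mol in the median, by -12.1 kcal/mol to -10.9 kcal/mol in eight of ten; among those counted, this step lies inside that span. Given a further step of the class, the reaction energy at ωB97M-V/def2-TZVP is estimated as the one at B3LYP-D3(BJ)/def2-SVP less 11.2 kcal/mol, with a margin of 0.9 kcal/mol, that span's farthest reach from its median; the margin is on the shift between the two levels alone, not on how accurate either level is. On this step: -22.0 kcal/mol less 11.2 kcal/mol gives -33.2 kcal/mol; the value computed at ωB97M-V/def2-TZVP is -33.7 kcal/mol; the two values lie 0.5 kcal/mol apart, inside the margin.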